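Start with the bonds that have to be made and broken, and read them off the drawing `C[B:6](C)[CH2:9]/[CH:2]=[CH:5]/c1cccc(C#N)c1>>C[B:6](C)[C@H:5](c1cccc(C#N)c1)[CH:2]=[CH2:9]`: B6-C5 forms and B6-C9 breaks. On the left you have `C[B:6](C)[CH2:9]/[CH:2]=[CH:5]/c1cccc(C#N)c1`, on the right `C[B:6](C)[C@H:5](c1cccc(C#N)c1)[CH:2]=[CH2:9]`, and the two are isomers. As drawn, from left to right, this step is a 1,3-borotropic shift of an allylboron compound.

What do you have at the start? Take boron, B6. It carries two methyl groups and the methylene carbon C9. Walk along the chain from there: C9 is joined to C2 by a single bond, and C2 is joined to C5 by a double bond. C2 carries one hydrogen and its two carbon neighbours. C5 carries one hydrogen and a benzene ring, and on that ring a cyano group stands meta to the ring carbon attached to C5.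

And what do you have at the end? Boron now sits on C5, the carbon that bears the benzene ring. So the aryl group and the dimethylboryl group share one carbon in the product. C5 has four different groups around it: a hydrogen, the benzene ring, B6 and C2. It is a stereocentre, and the product is drawn as one configuration. C9 has become a terminal methylene end, with its two hydrogens, and it is now part of a vinyl group.

What happens to the carbon chain in between? C2-C5 drops to a single bond, and C9-C2 rises to a double bond. Count the changes as you go round: one bond forms, one bond breaks, and two bonds change their order. All four lie among the atoms B6, C9, C2 and C5.

What stays as it was? The two methyl groups stay on B6, boron has three carbon neighbours on each side of the arrow, and the benzene ring and its cyano group stay as drawn. Neither side bears a formal charge.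

Now you can ask about the path between the two structures. How far have B6-C5 and B6-C9 come at the saddle point of this step?

Energies are electronic, at B3LYP-D3(BJ)/def2-SVP in the gas phase, counted from the minimum at the reactant end of the path; how far a bond has come means the share made of its change in Wiberg bond order between the path's two ends. The step has a barrier of 16.1 kcal/mol and a reaction energy of +5.5 kcal/mol. The saddle point has B6-C5 at 1.77 Å (bond order 0.61) and B6-C9 at 1.95 Å (bond order 0.48). On the mean the two forming and breaking bonds have come 59% of their way at the saddle point; the 52 steps of its class computed alike show a median of 54%, eight of ten between 51% and 58%: this step lies at the upper edge of that span, within a point of its end. Cut in two at their median reaction energy, +5.4 kcal/mol, these steps stand so: the less uphill half has its saddle points at a median of 53%, the other half at 54%: within a point of each other: in this class the two halves do not part; this step is of the more uphill half. Beside two other classes computed alike, from the most downhill on, each with its median reaction energy and the median of how far the bonds have come at its saddle points: 120 steps of the kind a 1,3-dipolar cycloaddition of a nitrile oxide to an alkyne: -76.2 kcal/mol, 18%; 124 steps of the kind a transfer of two hydrogens from formic acid to a carbonyl group, drawn as one step: -17.4 kcal/mol, 42%; this step's own class, 52 steps: +5.4 kcal/mol, 54%. A next step of this step's class has 4 points to allow for around the class's median: eight of ten or more of its steps keep within that.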